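What sits at the reacting atoms of `[CH2:9]=[CH:7][O:1][CH2:8][C:5]#[C:2]COC(C)=O`? The molecule is an open chain with a carbon-carbon triple bond, C2-C5, between two methylene groups. On the C2 side, the methylene group carries the single-bonded oxygen of an acetate ester group, and these atoms stand outside the reacting set. On the C5 side, the methylene carbon C8 is bonded to the ether oxygen O1. O1 carries a vinyl group, in which C7 bears one hydrogen and is double-bonded to the methylene end C9.

Which change does the reaction make to this chain? The reaction as drawn is `CC(=O)OC[C:2]#[C:5][CH2:8][O:1][CH:7]=[CH2:9]>>CC(=O)OC[C:2]([CH2:9][CH:7]=[O:1])=[C:5]=[CH2:8]`. The step drawn here, read from left to right, is a propargyl Claisen-type [3,3]-sigmatropic rearrangement to an allene.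

Which bonds are lost and which are made? One bond breaks: O1-C8, the link between the ether oxygen and the methylene carbon C8. One bond forms: C9-C2, between the vinyl end and the alkyne carbon that stands nearest the ester side. Four further bonds change their order as drawn. C7-O1 rises to a double bond, and C9-C7 drops to a single bond. C8-C5 rises to a double bond, and C5-C2 drops from a triple to a double bond. At the saddle point, O1, C7, C9, C2, C5 and C8 form a ring of six atoms.

What is new in the product, `[CH2:8]=[C:5]=[C:2]([CH2:9][CH:7]=[O:1])COC(C)=O`? It holds an allene over C2, C5 and C8, with C8 as its methylene end. C2 now bears a new arm, C9 and C7, which ends in an aldehyde group, beside the methylene group that carries the ester.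

On geometries from B3LYP-D3(BJ)/def2-SVP throughout: electronic energies in the gas phase, with barriers from the reactant at its lowest located minimum. Between M06-2X/def2-TZVP and ωB97M-V/def2-TZVP this step's barrier moves by -1.6 kcal/mol: from 33.5 kcal/mol to 31.9 kcal/mol. Of its class 112 steps are computed alike: for them that move has a median of -1.2 kcal/mol, and eight of ten lie between -1.8 kcal/mol and -0.9 kcal/mol: this step lies inside that span. Add the class's median to a barrier at M06-2X/def2-TZVP: in eight of ten or more of these steps the sum lay within 0.6 kcal/mol of the barrier at ωB97M-V/def2-TZVP; on a next step of the class allow for as much. On this step itself 33.5 kcal/mol with the median added gives 32.3 kcal/mol, 0.4 kcal/mol from the 31.9 kcal/mol at ωB97M-V/def2-TZVP: within that allowance.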